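How high is the barrier of the step `O=[C:1]1[CH:4]=[C:9](c2ncco2)[C@H:8]1Cl>>O=[C:1]=[CH:4]/[C:9](c1ncco1)=[CH:8]\Cl`, and which quantity does the word barrier name for its one saddle point?

The reactant is a four-membered ring with a carbonyl group. In it the carbonyl carbon C1 is bonded to C4, which carries one hydrogen, and to C8, a saturated carbon that bears the chlorine and one hydrogen. C9 closes the ring between C4 and C8 and carries the oxazolyl ring, attached through the carbon between its nitrogen and oxygen. C4 and C9 share the double bond of the ring. Reading the two sides against each other, C1-C8 breaks, C1-C4 rises to a double bond, C9-C8 rises to a double bond and C4-C9 drops to a single bond. The chlorine stays on C8 and the oxazolyl ring stays on C9. As drawn, from left to right, this step is an electrocyclic ring opening of a cyclobutenone to a vinylketene.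

The forecaster inferred from the drawn product that the chlorine on C8 would turn inward during the opening. It reasoned that a lone-pair donor such as chlorine would prefer to turn outward. An inward path should therefore pay an electronic penalty on top of the intrinsic barrier of the ring. The oxazolyl ring should lower the barrier slightly by delocalizing the breaking bond. The forecaster expected a barrier somewhat above that of a simple cyclobutenone opening. The forecaster reasoned that a cumulated ketene would be less stable than the conjugated cyclic enone. It expected an uphill step, and it expected conjugation from the oxazolyl ring to keep that climb small.

As a convention, unless something else is named, an energy here is an electronic energy at ωB97M-V/def2-TZVP on geometries from B3LYP-D3(BJ)/def2-SVP in the gas phase, and a barrier is counted from the reactant at its lowest located minimum. The calculation finds a barrier in electronic energy above the reactant at its lowest located minimum at ωB97M-V/def2-TZVP//B3LYP-D3(BJ)/def2-SVP in the gas phase that comes to 34.4 kcal/mol. For this quantity, the blind forecast of 32.0 kcal/mol for the barrier in electronic energy above the reactant at its lowest located minimum at ωB97M-V/def2-TZVP//B3LYP-D3(BJ)/def2-SVP in the gas phase came out 2.4 kcal/mol too low.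

Now the kinds of energy, taken one at a time from the bare electronic energy. With zero-point energy included, the step has a barrier in electronic energy with zero-point energy above the reactant at its lowest located minimum at ωB97M-V/def2-TZVP//B3LYP-D3(BJ)/def2-SVP in the gas phase that comes to 32.6 kcal/mol. The enthalpy of activation is the difference in enthalpy between the saddle point and the reactant: the electronic energy corrected for zero-point motion, for thermal motion at the given temperature and for the pressure-volume term. In enthalpy the step shows a barrier in enthalpy above the reactant at its lowest located minimum at ωB97M-V/def2-TZVP//B3LYP-D3(BJ)/def2-SVP in the gas phase that comes to 32.7 kcal/mol. Going from electronic energy to enthalpy at B3LYP-D3(BJ)/def2-SVP in the gas phase lowers the barrier, counted from the reactant at its lowest located minimum, by 1.7 kcal/mol. The harmonic treatment of free energy yields a barrier in free energy (harmonic, 1 atm) above the reactant at its lowest located minimum at ωB97M-V/def2-TZVP//B3LYP-D3(BJ)/def2-SVP in the gas phase that comes to 32.6 kcal/mol. Treating the low modes after Grimme leaves a barrier in free energy (low modes after Grimme, 1 atm) above the reactant at its lowest located minimum at ωB97M-V/def2-TZVP//B3LYP-D3(BJ)/def2-SVP in the gas phase that comes to 32.6 kcal/mol. Going from electronic energy to free energy (low modes after Grimme, 1 atm) at B3LYP-D3(BJ)/def2-SVP in the gas phase lowers the barrier, counted from the reactant at its lowest located minimum, by 1.8 kcal/mol. Changing the standard state of the harmonic treatment brings a barrier in free energy (harmonic, 1 M) above the reactant at its lowest located minimum at ωB97M-V/def2-TZVP//B3LYP-D3(BJ)/def2-SVP in the gas phase that comes to 32.6 kcal/mol. With the Grimme treatment and that same standard state, the step has a barrier in free energy (low modes after Grimme, 1 M) above the reactant at its lowest located minimum at ωB97M-V/def2-TZVP//B3LYP-D3(BJ)/def2-SVP in the gas phase that comes to 32.6 kcal/mol.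

That leaves where the step leads. The path ends at a reaction energy of -3.3 kcal/mol in electronic energy between the minima at the two ends of the path at ωB97M-V/def2-TZVP//B3LYP-D3(BJ)/def2-SVP in the gas phase. The geometry method yields a reaction energy of -6.0 kcal/mol in electronic energy between the minima at the two ends of the path at B3LYP-D3(BJ)/def2-SVP in the gas phase. The separated molecules show a reaction energy of -4.5 kcal/mol in electronic energy between the separate, relaxed molecules of the two sides at ωB97M-V/def2-TZVP//B3LYP-D3(BJ)/def2-SVP in the gas phase. The blind forecast of 7.0 kcal/mol for the reaction energy in electronic energy between the separate, relaxed molecules of the two sides at ωB97M-V/def2-TZVP//B3LYP-D3(BJ)/def2-SVP in the gas phase came out 11.5 kcal/mol too high.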